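`[Pd+:4](<-[P:1](c1ccccc1)(c1ccccc1)c1ccccc1)([c:3]1nc(CCC)n2c1cnn(c2=O)CC=C)<-[OH:5][B-:2]1(OCCO1)[c:6]1ccc(cc1)F`

What stays put through this step: the fused heteroaryl ring on Pd4 through C3, with its propyl and allyl arms, the ethanediol ring on B2, and the para fluorine on the aryl ring. Here is the step: `[Pd+:4](<-[P:1](c1ccccc1)(c1ccccc1)c1ccccc1)([c:3]1nc(CCC)n2c1cnn(c2=O)CC=C)<-[OH:5][B-:2]1(OCCO1)[c:6]1ccc(cc1)F>>[Pd:4]([c:3]1c2n(c(=O)n(nc2)CC=C)c(CCC)n1)([c:6]1ccc(F)cc1)(<-[OH:5][B:2]1OCCO1)<-[P:1](c1ccccc1)(c1ccccc1)c1ccccc1` What happens here is a transmetalation from boron to palladium. Pd4 carries triphenylphosphine through P1. Both geometries and energies come from OrbMol v2 (a neural network potential). Reading the start, I find C3 and O5 on palladium as well, and on boron I count O5, the two ring oxygens and C6. O5 carries a hydrogen and bridges Pd4 and B2, and the drawing puts a plus on Pd4 and a minus on B2. At the start C6 is bound to B2 and already reaches the fourth site on Pd4. C6 leaves B2 for Pd4. In the end drawing both charges are gone.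

The forecaster, given only the drawing, treated the step as an intramolecular electrophilic attack by the metal on the ipso carbon, with most of the geometric cost already paid by the contact of C6 with Pd4. Negative charge on boron made the aryl group a good nucleophile in its view, and the para fluorine only weakened it a little. It judged the barrier small, the price being the stretch of C6-B2 and the turn of the aryl ring from a pi-type contact towards a sigma bond, partly repaid by a strengthening Pd4-C6 bond, while placing C6 opposite the strongly donating phosphine added enough strain to keep the barrier from vanishing. It called the step clearly downhill, as charge separation collapsed once boron turned neutral and three-coordinate and a strong metal-aryl bond replaced a weak boron-aryl one. O5 was left as a weaker neutral donor opposite the strongly donating C3, which weakened its hold further. It placed the saddle point early to middling, with Pd4-C6 only a little longer than its final value, C6-B2 well stretched and boron starting to flatten.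

Now the calculation. The potential aims to copy ωB97M-V with def2-TZVPD. A word on scope. Only this step of the coupling was computed, starting from the bound boronate. Energies first. Numbers mean gas-phase electronic energy, measured from the first minimum. The path crosses a barrier of 11.2 kcal/mol. The path began from a single initial conformer. The guess for the barrier, 9.0 kcal/mol, was 2.2 kcal/mol too low. The end lies 1.3 kcal/mol below the start, and from there the path faces a barrier of 12.5 kcal/mol for the way back. For end minus start the guess came to -13.0 kcal/mol, 11.7 kcal/mol too low.

On to the bonds that do the work. Pd4-C6 is 2.31 Å in the first minimum, 2.13 Å at the transition state and 2.04 Å in the second minimum. On the forming bond at the saddle point the forecaster offered 2.20 Å, which is 0.07 Å too long. C6-B2 moves from 1.64 Å in the first minimum to 2.00 Å in the transition state. The guess for the breaking bond at the saddle point, 1.90 Å, came out 0.10 Å too short. Around Pd4, C6 faces P1 and O5 faces C3 at the saddle.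

Boron gets its own note. The total of the angles between the oxygens at B2 goes from 325° in the first minimum to 341° at the saddle point and to 360° in the second minimum. B2-O5 runs from 1.56 Å through 1.46 Å in the transition state to 1.39 Å.

Last come the remaining contacts on the metal. In the first minimum Pd4-P1 is 2.26 Å, at the saddle point 2.32 Å, in the second minimum 2.38 Å. Pd4-O5 runs from 2.12 Å in the first minimum to 2.15 Å in the transition state. In the first minimum Pd4-C3 is 1.96 Å, at the transition state 1.96 Å, in the second minimum 1.95 Å.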